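I start with what is drawn. One molecule is `CCC[N-:7]/[N+:9](C)=[N:8]/C`. Three nitrogens stand in a row. N7 sits at one end and carries the propyl chain and the formal negative charge. N9 sits in the middle and carries a methyl group and the formal positive charge. N8 sits at the other end, carries a methyl group and is double bonded to N9. The other molecule is `Cl[C:6]#[CH:5]`. C6 carries the chlorine, C5 carries the hydrogen, and a triple bond joins them.

Now the fork. N7 and N8 are the two ends of the chain, and C5 and C6 are the two ends of the triple bond. There are two ways to pair them. Path 1 is `CCC[N-:7]/[N+:9](C)=[N:8]/C.Cl[C:6]#[CH:5]>>CCC[N:7]1[N:9](C)[N:8](C)[CH:5]=[C:6]1Cl`. Here N8-C5 forms and N7-C6 forms. The chlorine-bearing carbon ends up on N7, the nitrogen with the propyl chain. Path 2 is `CCC[N-:7]/[N+:9](C)=[N:8]/C.Cl[C:6]#[CH:5]>>CCC[N:7]1[N:9](C)[N:8](C)[C:6](Cl)=[CH:5]1`. Here N8-C6 forms and N7-C5 forms. The chlorine-bearing carbon ends up on N8, the nitrogen with the methyl group. On each path C5-C6 drops to a double bond and N8-N9 drops to a single bond. Each product is a five-membered ring of three nitrogens and two carbons. Each ring nitrogen keeps its own group. The two products differ in one thing: where the chlorine stands. That fixes the drawing, and I move on.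

How high is each barrier? Here is the reasoning of a forecaster who had the structures and no numbers. The forecaster reasoned that the occupied orbital of the dipole would sit mostly on N7, which is probably a mistake, as the two ends of this nearly symmetric dipole should share that orbital about equally. It reasoned that the empty orbital of the alkyne would have its larger lobe on C5. The forecaster expected that pairing those two lobes would give path 2 the better orbital match. It thought that the propyl chain on N7 would get in the way of the chlorine on C6 on path 1. The forecaster expected that path 2 would have the lower barrier.

Barriers are counted from the separated molecules; unless something else is named they are given in electronic energy, in the gas phase, at ωB97M-V/def2-TZVP//B3LYP-D3(BJ)/def2-SVP. The blind forecast that path 2 would have the lower barrier does not hold: the barrier in electronic energy above the separated molecules at ωB97M-V/def2-TZVP//B3LYP-D3(BJ)/def2-SVP in the gas phase on path 2, 16.7 kcal/mol, and that on path 1, 17.3 kcal/mol, are about the same.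

Now I go to the transition states. In what follows, by bond order is meant the Wiberg bond order in the IAO basis, at B3LYP-D3(BJ)/def2-SVP. I ask three things of each one: how long the two new bonds are, how far each has come, and how the two stand against each other.

I take path 1. N8-C5 at the transition state of path 1, 2.15 Å, is shorter than N7-C6, 2.22 Å. N8-C5 has covered 30% of the way to its product bond order at the transition state of path 1, and N7-C6 has covered 29% of the way to its product bond order. N8-C5 and N7-C6 are about equally far along at the transition state of path 1.

I ask path 2 the three questions again. N8-C6 at the transition state of path 2, 2.16 Å, is shorter than N7-C5, 2.21 Å. N8-C6 has covered 30% of the way to its product bond order at the transition state of path 2, and N7-C5 has covered 30% of the way to its product bond order. N7-C5 and N8-C6 are about equally far along at the transition state of path 2.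

Where do these two saddle points stand on the way from the molecules to the ring? The transition state is early in both paths.

Back to the energies, with the two paths side by side. The barrier in electronic energy above the separated molecules at ωB97M-V/def2-TZVP//B3LYP-D3(BJ)/def2-SVP in the gas phase of path 1 and that of path 2 lie 0.6 kcal/mol apart, which counts as about the same. Path 2 and path 1 lie too close to name a winner.

What about the two rings once they are made? The reaction energy in electronic energy between the separate, relaxed molecules of the two sides at ωB97M-V/def2-TZVP//B3LYP-D3(BJ)/def2-SVP in the gas phase on path 1, -60.4 kcal/mol, is lower than that on path 2, -58.7 kcal/mol.

One more look remains, at the same two saddle points with the energy taken at the level of the geometry itself. The barrier in electronic energy above the separated molecules at B3LYP-D3(BJ)/def2-SVP in the gas phase on path 2, 12.4 kcal/mol, and that on path 1, 13.3 kcal/mol, are about the same.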